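What could our forecaster see, and what stayed hidden? It had the drawn reaction, `C[C:2]1=[C:3](c2ccc(F)cc2)[CH2:6][C:1](=O)[O:5][CH2:7]1>>C[C:2]([C:3](c1ccc(F)cc1)=[CH2:6])=[CH2:7].O=[C:1]=[O:5]`, along with the bonds that change, the level and the medium, and it had no number of the calculation. You start from the same view.

The step drawn here, read from left to right, is a retro-hetero-Diels-Alder loss of carbon dioxide from a 3,6-dihydro-2-pyranone to a diene.

Read the left side with me. The ring of `C[C:2]1=[C:3](c2ccc(F)cc2)[CH2:6][C:1](=O)[O:5][CH2:7]1` has six atoms. Walk round it: C1, O5, C7, C2, C3, C6, and back to C1. C1 carries the carbonyl oxygen. C2 bears a methyl group, C3 bears the fluorophenyl ring, and a double bond joins these two atoms.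

What has to happen to reach the right side? C6-C1 breaks and C7-O5 breaks. C6-C3 rises to a double bond, and C2-C7 rises to a double bond as well. C3-C2 drops to a single bond. O5-C1 rises to a double bond, and C1 leaves with both its oxygens as `O=C=O`. C7, C2, C3 and C6 remain in the diene `C=C(C)C(=C)c1ccc(F)cc1`.

What would you say about the climb from the drawing alone? The forecaster reasoned that nothing is made here and that two bonds must break. It expected the methyl group and the fluorophenyl ring to help moderately by supporting the emerging diene. It thought that the release of a free molecule would pay for only part of the bond breaking. The forecaster judged the barrier from these points.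

And the geometry? The forecaster pictured both breaking bonds as well extended at the transition state. It assumed that each would be roughly midway through its change. The forecaster concluded that the transition state would be central.

Now the calculation takes over, and the height of the climb comes up at once. Energies are given in free energy (harmonic, 1 atm) at B3LYP-D3(BJ)/def2-TZVP//B3LYP-D3(BJ)/def2-SVP in the gas phase, unless something else is named, and a barrier is counted from the minimum at the reactant end of the path. How high is it, then? The barrier in free energy (harmonic, 1 atm) above the minimum at the reactant end of the path in the gas phase, always with the saddle point and the minima on both sides as optimised at B3LYP-D3(BJ)/def2-SVP, comes to 35.9 kcal/mol at B3LYP-D3(BJ)/def2-SVP, 45.1 kcal/mol at M06-2X/6-31G(d), 40.2 kcal/mol at ωB97X-D/6-311+G(d,p), 41.3 kcal/mol at ωB97X-D/def2-TZVP and 33.2 kcal/mol at B3LYP-D3(BJ)/def2-TZVP. The blind forecast of 42.0 kcal/mol for the barrier in free energy (harmonic, 1 atm) above the minimum at the reactant end of the path at B3LYP-D3(BJ)/def2-TZVP//B3LYP-D3(BJ)/def2-SVP in the gas phase lies 8.8 kcal/mol over the calculated value.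

And the two ends of the path, set against each other? The step has a -11.3 kcal/mol reaction energy in free energy (harmonic, 1 atm) between the minima at the two ends of the path at B3LYP-D3(BJ)/def2-TZVP//B3LYP-D3(BJ)/def2-SVP in the gas phase.

Turn now to the carbon-carbon bond that breaks. The optimised structures have a C6-C1 distance of 1.52 Å at the reactant end of the path and a C6-C1 distance of 1.71 Å at the transition state. The forecast of 2.18 Å for C6-C1 is 0.47 Å longer than the calculated value.

What about the carbon-oxygen bond? Along the path you go from a C7-O5 distance of 1.43 Å at the reactant end of the path to a C7-O5 distance of 2.26 Å at the transition state. The forecast of 2.02 Å for C7-O5 is 0.24 Å shorter than the calculated value.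

What kind of path connects the two ends? The path has a single stage.

To follow the bonds through the saddle point, note that by bond order is meant the Wiberg bond order in the IAO basis, by charge the IAO charge, at B3LYP-D3(BJ)/def2-SVP. Start with the two bonds that break: the bond order of C7-O5 at the transition state, 0.25, is smaller than that of C6-C1, 0.67. Around the four carbons of the diene, the saddle point has a bond order of 1.22 for C6-C3 at the transition state, a bond order of 1.52 for C2-C7 and a bond order of 1.32 for C3-C2. In the departing fragment you find a bond order of 1.51 for O5-C1.

Where does the charge sit on the atoms of the breaking carbon-oxygen bond? The oxygen O5 carries -0.33 e on O5 at the reactant end of the path and -0.45 e on O5 at the transition state. The carbon C7 carries -0.05 e on C7 at the reactant end of the path and -0.11 e on C7 at the transition state.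

How far has each breaking bond come? C6-C1 has covered 30% of the way to its product bond order, and C7-O5 has covered 73% of the way to its product bond order. The forecaster put each bond roughly midway, but C6-C1 falls short of that and C7-O5 lies beyond it. On average the two breaking bonds stand at 52% of their change in bond order.

Concerning the position of the saddle point on the path, the blind forecast that the transition state would be central holds: the saddle point is central.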